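`CC(=O)OC[C@:6]1([N:1](C)C)[N:7]=[N:2]1`

On C6 of the left-hand molecule sit a dimethylamino group, attached through N1, and a methylene carbon that bears an acetate ester through its oxygen: `CC(=O)OC[C@:6]1([N:1](C)C)[N:7]=[N:2]1>>CC(=O)OC[C:6][N:1](C)C.[N:7]#[N:2]`. The step drawn here, read from left to right, is a loss of dinitrogen from a diazirine to a carbene.

The starting molecule, `CC(=O)OC[C:6]1([N:1](C)C)[N:7]=[N:2]1`, holds a ring of three atoms, C6, N7 and N2, with a double bond between the two ring nitrogens. With those two nitrogens, C6 has four neighbours, none of them hydrogen. N1 carries two methyl groups beside its bond to C6. Neither N7 nor N2 bears any substituent outside the ring. On the right stand two molecules. The carbene `CC(=O)OC[C:6][N:1](C)C` has C6 drawn with two neighbours, N1 and the methylene carbon. The other molecule, `[N:7]#[N:2]`, is dinitrogen, made of N7 and N2 and nothing else. Two bonds break, C6-N7 and C6-N2, and both belong to the ring. No pair of atoms on the right is joined by a bond that has no counterpart on the left. The link between N7 and N2 is drawn double on the left and triple on the right. No atom on either side is drawn with a formal charge.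

The geometries come from B3LYP-D3(BJ)/def2-SVP and stay the same at both levels; each reaction energy is taken between the separate, relaxed molecules of the two sides; all energies are electronic energies in the gas phase. From B3LYP-D3(BJ)/def2-SVP to ωB97M-V/def2-TZVP this step's reaction energy goes from -15.1 kcal/mol to -20.2 kcal/mol; the shift is -5.1 kcal/mol. Among the 107 steps counted for this class, shifts run from -6.8 kcal/mol to -5.3 kcal/mol in eight cases of ten, with a median of -6.2 kcal/mol; this step is among those counted and lies over that span. On a further step of the class, take 6.2 kcal/mol off the value at B3LYP-D3(BJ)/def2-SVP, and the result estimates its reaction energy at ωB97M-V/def2-TZVP, allowing 0.9 kcal/mol (how far the span above reaches from its median); what the margin covers is the shift's spread among the counted steps, not the error of either level. For this step the rule yields -15.1 kcal/mol less 6.2 kcal/mol, that is -21.3 kcal/mol; the value computed at ωB97M-V/def2-TZVP is -20.2 kcal/mol, 1.1 kcal/mol away, outside the margin.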